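Look at the ring of atoms in which the bonds change, and read it from the reaction as drawn: `c1coc(/[CH:4]=[CH:3]/[CH:7]=[CH2:8])c1.O=C[C:5](Cl)=[CH2:6]>>O=C[C@@:5]1(Cl)[C@H:4](c2ccco2)[CH:3]=[CH:7][CH2:8][CH2:6]1`. Go round the labels: C3, C4, C5, C6, C8, C7. At the saddle point these reacting atoms form a ring of six atoms. The step drawn here, read from left to right, is a Diels-Alder reaction.

What changes in that ring? Two bonds form, C8-C6 and C4-C5. C8 and C6 are methylene ends; C4 carries the furan ring, and C5 carries the chlorine and the formyl group. C7-C3 rises to a double bond. C8-C7 drops to a single bond, C3-C4 drops to a single bond, and C6-C5 drops to a single bond. The saddle point in question is the exo one, s-cis at the carbonyl group on C5.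

Where do the structures come from? The saddle point and the minima on both sides were optimised at B3LYP-D3(BJ)/def2-SVP, and every other level you meet here is a single point on those geometries. Two questions are open. How high is the barrier, and how far does its number differ from level to level?

Unless something else is named, an energy here is an electronic energy at B3LYP-D3(BJ)/def2-SVP in the gas phase and a barrier is counted from the separated molecules. The geometry's own level gives a 4.7 kcal/mol barrier above the separated molecules, in electronic energy at B3LYP-D3(BJ)/def2-SVP in the gas phase. For the whole step, the calculation has a reaction energy that comes to -39.2 kcal/mol between the separate, relaxed molecules of the two sides, in electronic energy at B3LYP-D3(BJ)/def2-SVP in the gas phase.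

Now, what about PBE0-D3(BJ)/def2-SVP? Its single point returns a 3.4 kcal/mol barrier above the separated molecules, in electronic energy at PBE0-D3(BJ)/def2-SVP//B3LYP-D3(BJ)/def2-SVP in the gas phase. The step then carries a reaction energy that comes to -49.0 kcal/mol between the separate, relaxed molecules of the two sides, in electronic energy at PBE0-D3(BJ)/def2-SVP//B3LYP-D3(BJ)/def2-SVP in the gas phase. And the shift? Set against B3LYP-D3(BJ)/def2-SVP, PBE0-D3(BJ)/def2-SVP//B3LYP-D3(BJ)/def2-SVP lowers the barrier, counted from the separated molecules, by 1.3 kcal/mol; both barriers are in electronic energy in the gas phase.

Take M06-2X/6-311+G(d,p) next. You get a 9.9 kcal/mol barrier above the separated molecules, in electronic energy at M06-2X/6-311+G(d,p)//B3LYP-D3(BJ)/def2-SVP in the gas phase. Beside it stands a reaction energy that comes to -42.7 kcal/mol between the separate, relaxed molecules of the two sides, in electronic energy at M06-2X/6-311+G(d,p)//B3LYP-D3(BJ)/def2-SVP in the gas phase. Which way does this shift go? Set against B3LYP-D3(BJ)/def2-SVP, M06-2X/6-311+G(d,p)//B3LYP-D3(BJ)/def2-SVP raises the barrier, counted from the separated molecules, by 5.2 kcal/mol; both barriers are in electronic energy in the gas phase.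

One level remains, ωB97X-D/def2-TZVP. On the same structures you find a 13.4 kcal/mol barrier above the separated molecules, in electronic energy at ωB97X-D/def2-TZVP//B3LYP-D3(BJ)/def2-SVP in the gas phase. The step here comes with a reaction energy that comes to -39.4 kcal/mol between the separate, relaxed molecules of the two sides, in electronic energy at ωB97X-D/def2-TZVP//B3LYP-D3(BJ)/def2-SVP in the gas phase. What is the shift this time? Set against B3LYP-D3(BJ)/def2-SVP, ωB97X-D/def2-TZVP//B3LYP-D3(BJ)/def2-SVP raises the barrier, counted from the separated molecules, by 8.7 kcal/mol; both barriers are in electronic energy in the gas phase.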